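In `O=C(C(F)(F)F)[C:9]#[N+:3][S-:8].CC(C)(C)[C:1]#[CH:4]>>CC(C)(C)[c:1]1[s:8][n:3][c:9](C(=O)C(F)(F)F)[cH:4]1`, two bonds have to form, C9-C4 and S8-C1, and none breaks outright: C9-N3 and C4-C1 are drawn as triple bonds in the reactants and stand as ring bonds in the product, each giving up bond order while its two atoms stay joined. One reactant, the nitrile sulfide `O=C([C:9]#[N+:3][S-:8])C(F)(F)F`, offers a chain of three atoms, C9, N3 and S8, with a trifluoroacetyl group on C9. The ends of that chain are the two atoms that take up new bonds: C9, the carbon of the triple bond, and S8, the terminal sulfur. As drawn, N3 carries a formal positive charge and S8 a formal negative charge, and the product carries no formal charge at any atom. The other reactant, the alkyne `[CH:4]#[C:1]C(C)(C)C`, offers two carbons: C1, which bears the tert-butyl group, and C4, which bears the hydrogen. These two ends differ, and the drawn product fixes how they pair with the ends of the chain: C4 goes to C9 and C1 goes to S8. The three atoms of the chain and the two of the alkyne make up the ring of the product. The product `CC(C)(C)[c:1]1[cH:4][c:9](C(=O)C(F)(F)F)[n:3][s:8]1` is an isothiazole, a five-membered ring with one sulfur, one nitrogen and three carbons. Read round the ring, the atoms run S8, N3, C9, C4, C1. The nitrogen-sulfur bond is present on both sides of the reaction, as a ring bond in the product. Nothing leaves: every atom of the two reactants appears in the product. The tert-butyl group stays on C1, the trifluoroacetyl group stays on C9, and the hydrogen stays on C4, which stands between the two substituted ring carbons. All the drawn changes lie at these five atoms, and the two substituents stay as drawn. No structure was relaxed in a solvent: each number there rests on single points at the gas-phase geometries and is set against the gas phase; energies are electronic, at B3LYP-D3(BJ)/def2-SVP, the barrier counted from the complex of the two partners; 0.5 kcal/mol or less counts as about the same. For this step the calculation finds a barrier of 6.2 kcal/mol in the gas phase. With the conductor-like model, acetonitrile raises the barrier by 0.9 kcal/mol; toluene raises it by 0.5 kcal/mol: the second counts as about the same as in the gas phase. With SMD, acetonitrile raises the barrier by 1.1 kcal/mol; toluene raises it by 0.5 kcal/mol: the second counts as about the same as in the gas phase. The conductor-like model and SMD lie within 0.5 kcal/mol of each other in the barrier, for each solvent. By charge is meant the IAO charge. The labelled atoms are C1 and C4 of the alkyne and C9, N3 and S8 of the nitrile sulfide as drawn; at them the bonds C9-C4 and S8-C1 form, and the bond orders of C9-N3 and C4-C1 go down. The labelled atoms bear about as much charge, whatever its sign, at the transition state as at the reactant end of the path. Take 100 steps computed alike whose labelled atoms bear about as much charge, signs aside, at the transition state: acetonitrile in the conductor-like model lowers the barrier in 48 of them, leaves it about the same in 35 and raises it in 17; this step is among the 17 with the higher barrier; in SMD acetonitrile raises this step's barrier.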